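All four paths start from the same two molecules, `C/[N+:6]([CH2-:5])=[CH:2]/[C:9](C)=O` and `C/[CH:7]=[CH:1]\CC#N`. In the dipole, N6 carries a methyl group and stands between C5, a methylene end, and C2, which holds the acetyl group through C9. In the alkene, C7 bears a methyl group and C1 bears the cyanomethyl group. Whatever the path, C2 and C5 each take one alkene carbon, and C7-C1 drops to a single bond, as does C2-N6. Every product drawn holds a five-membered ring with one nitrogen, and the acetyl, methyl and cyanomethyl groups all come through as substituents on that ring.

The fork lies in which carbon goes where. Path 1 is drawn as `C/[N+:6]([CH2-:5])=[CH:2]/[C:9](C)=O.C/[CH:7]=[CH:1]\CC#N>>C[N:6]1[CH2:5][C@H:1](CC#N)[C@H:7](C)[C@H:2]1[C:9](C)=O`: C2-C7 forms, C5-C1 forms, and the product is `C[C:9](=O)[C@@H:2]1[C@@H:7](C)[C@@H:1](CC#N)[CH2:5][N:6]1C`. Path 2 makes those two bonds as well and ends at `C[C:9](=O)[C@@H:2]1[C@H:7](C)[C@H:1](CC#N)[CH2:5][N:6]1C`, with the same ring connections and a different arrangement in space. In both, the methyl-bearing carbon lands beside the carbon with the acetyl group. Paths 3 and 4 swap the partners: C2-C1 forms and C5-C7 forms, and the products are `CC(=O)[C@@H]1[C@@H](CC#N)[C@@H](C)CN1C` and `CC(=O)[C@@H]1[C@H](CC#N)[C@H](C)CN1C`. Here the cyanomethyl-bearing carbon lands beside the acetyl group.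

The paths in each pair go by a name. With the methyl group on the alkene as reference, path 1 and path 3 are endo, while path 2 and path 4 are exo. All four transition states are s-cis at the carbonyl group on C2.

Anyone planning this reaction has a few things to ask. Does it matter which alkene carbon meets C2? Does it matter whether a path is endo or exo? How far have the new bonds come at the top of each path?

Take the optimised structures one by one. Bond orders are Wiberg bond orders in the IAO basis, at B3LYP-D3(BJ)/def2-SVP. The computed distances start with C2-C7 at 2.44 Å and C5-C1 at 2.22 Å at the transition state of path 1, and the two forming bonds have made 33% of their change in bond order on average. Its exo partner has C2-C7 at 2.60 Å and C5-C1 at 2.16 Å at the transition state of path 2, and the two forming bonds have made 31% of their change in bond order on average. Over on the other pairing, the calculation has C2-C1 at 2.54 Å and C5-C7 at 2.14 Å at the transition state of path 3, and the two forming bonds have made 33% of their change in bond order on average. The exo path of that pairing shows C2-C1 at 2.66 Å and C5-C7 at 2.09 Å at the transition state of path 4, and the two forming bonds have made 33% of their change in bond order on average.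

Now the barriers, the thing a chemist planning this reaction asks about. What follows is electronic energy at ωB97M-V/def2-TZVP on geometries from B3LYP-D3(BJ)/def2-SVP in the gas phase, with each barrier counted from the separated molecules, wherever nothing else is named. Lined up, in rising order of the barrier in electronic energy above the separated molecules at ωB97M-V/def2-TZVP//B3LYP-D3(BJ)/def2-SVP in the gas phase: path 4, 3.3 kcal/mol, and path 2, 3.9 kcal/mol, about the same; path 3, 5.4 kcal/mol, and path 1, 5.8 kcal/mol, about the same. Set directly beside each other, the barrier in electronic energy above the separated molecules at ωB97M-V/def2-TZVP//B3LYP-D3(BJ)/def2-SVP in the gas phase of path 4 and that of path 2 lie 0.6 kcal/mol apart, which counts as about the same. Path 4 and path 2 lie too close to name a winner. Path 4 can be set beside the other two as well. The barrier in electronic energy above the separated molecules at ωB97M-V/def2-TZVP//B3LYP-D3(BJ)/def2-SVP in the gas phase of path 3 lies 2.1 kcal/mol above that of path 4. The barrier in electronic energy above the separated molecules at ωB97M-V/def2-TZVP//B3LYP-D3(BJ)/def2-SVP in the gas phase of path 1 lies 2.5 kcal/mol above that of path 4.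

What do these transition states look like as a group? The transition state is early in all four paths. How evenly do the two new bonds grow? In rising order of the synchronicity at the transition state: path 4, 0.69, and path 2, 0.73, and path 3, 0.73, about the same; path 1, 0.84. Which bond has come further within a single path? C5-C1 is further along than C2-C7 at the transition state of path 2. At the transition state of path 4, C2-C1 is less advanced than C5-C7, and at the transition state of path 3, C2-C1 is less advanced than C5-C7. And the product side of each path? In rising order of the reaction energy in electronic energy between the separate, relaxed molecules of the two sides at ωB97M-V/def2-TZVP//B3LYP-D3(BJ)/def2-SVP in the gas phase: path 3, -58.6 kcal/mol; path 2, -57.1 kcal/mol, and path 1, -57.0 kcal/mol, and path 4, -57.0 kcal/mol, about the same.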